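We have one change on the board: an ethoxy group in one aldehyde, `CCO[C@H](C)C=O`, and a 3-furyl group in the other, `C[C@@H](C=O)c1ccoc1`. The ethoxy group reaches its carbon through its oxygen, the 3-furyl group through a carbon of a five-membered ring that holds one oxygen. The carbon that carries either group also bears a methyl group and a hydrogen, and nothing else differs between the two aldehydes.

Each aldehyde meets the same partner, `CO`, and we draw the ethoxy member with its labels: `[CH3:3][OH:5].CCO[C@H](C)[CH:1]=[O:7]>>[CH2:3]=[O:5].CCO[C@H](C)[CH2:1][OH:7]`. The 3-furyl member carries the same labels on its reacting atoms. Let us read the drawing. Two bonds form and two break: H3 passes from C3 to C1, and H5 passes from O5 to O7, all in the same step. C3-O5 gains double-bond character, which gives formaldehyde, and C1-O7 drops to a single bond, which gives the alcohol.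

Now, where is our change? The varied group stands on no reacting atom. It sits next to C1, an atom that gains a bond. We have three questions for the board. How high is the barrier in each member? How far has each of the four bonds come at each transition state? Where does the step end?

We begin with the terms for the energies: energies are given in electronic energy at ωB97M-V/def2-TZVP//B3LYP-D3(BJ)/def2-SVP in the gas phase and a barrier is counted from the separated molecules, unless something else is named. Set side by side, from the 3-furyl member to the ethoxy member the barrier in electronic energy above the separated molecules at ωB97M-V/def2-TZVP//B3LYP-D3(BJ)/def2-SVP in the gas phase goes down by 1.4 kcal/mol, from 29.8 kcal/mol to 28.4 kcal/mol.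

Now we look inside each transition state. By bond order is meant the Wiberg bond order in the IAO basis, by charge the IAO charge, at B3LYP-D3(BJ)/def2-SVP. The group stands next to C1. The bond we ask about next is H3-C1, then H5-O7 on the neighbouring oxygen, then the two bonds at the methanol, H3-C3 and O5-H5. Starting with the 3-furyl member, H3-C1, H5-O7, H3-C3 and O5-H5 are about equally far along at the transition state of the 3-furyl member. Turning to the ethoxy member, we read that at the transition state of the ethoxy member, H3-C1, H5-O7, H3-C3 and O5-H5 are about equally far along. And where does the saddle point sit along the path? For that, the transition state is central in both members.

What about progress, charge and evenness, put side by side? Here the two members are about the same in the mean share of their change in bond order that the four forming and breaking bonds have made, the charge on H3, the charge on C3, the charge on O5, the charge on H5, the charge on C1, the charge on O7 and the synchronicity, all at the transition state.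

We turn to where the step ends, with formaldehyde and the alcohol on the product side. In the calculation, the reaction energy in electronic energy between the separate, relaxed molecules of the two sides at ωB97M-V/def2-TZVP//B3LYP-D3(BJ)/def2-SVP in the gas phase for the 3-furyl member, 4.0 kcal/mol, is higher than that for the ethoxy member, 1.4 kcal/mol.

One line remains on the board for the barrier: the barrier in electronic energy above the separated molecules at B3LYP-D3(BJ)/def2-SVP in the gas phase for the ethoxy member, 19.1 kcal/mol, is lower than that for the 3-furyl member, 20.9 kcal/mol.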